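In `C1CC[CH:5]=[N+:7]([O-:4])C1.CS[C:6]#[C:8]C>>CS[C:6]1=[C:8](C)[C@H:5]2CCCC[N:7]2[O:4]1`, two bonds have to be made and none has to be broken: C5-C8 forms and O4-C6 forms, while C5-N7 drops to a single bond and C8-C6 drops to a double bond. The molecule with the six-membered ring is a cyclic nitrone: N7, with a formal positive charge, carries O4, with a formal negative charge, and is double-bonded to C5 within the ring. Four methylene groups complete that ring, one of them on C5 and one on N7, and C5 bears one hydrogen. The other molecule is an alkyne, with C6 and C8 joined by a triple bond; C6 bears a methylthio group and C8 a methyl group. The product contains a new five-membered ring. In it, C6 bears O4 beside its sulfur, and C8 bears C5 beside its methyl group. C5 is now a stereocentre, with its hydrogen, a ring methylene, N7 and C8 around it, and N7 and O4 are formally neutral.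

This reaction's class has a card (a summary in numbers, counted over reactions of one class), which rests on 57 reactions of our own computing; each is, as drawn, a 1,3-dipolar cycloaddition of a nitrone to an alkyne; without exception they pair a nitrone with a disubstituted alkyne. All energies here are electronic, at ωB97M-V/def2-TZVP//B3LYP-D3(BJ)/def2-SVP in the gas phase, and a barrier is measured from the separated molecules. Half of the card's barriers lie under 12.0 kcal/mol, half over it; the middle eight tenths reach from 6.5 kcal/mol to 14.5 kcal/mol. Tried on its own members, each left out in turn, the median of the others misses the calculated barrier by 2.3 kcal/mol on the mean; 61% of these estimates lie within two kcal/mol. Without this reaction in the count the card's median, its estimate, is 12.0 kcal/mol. Computed, this reaction's barrier comes to 11.3 kcal/mol. That lies inside the span of the card's middle eight tenths. Estimate and calculation lie 0.7 kcal/mol apart, the estimate too high; on the mean the card errs by 2.3 kcal/mol, so this miss is the smaller. At the saddle point, C5-C8 spans 2.07 Å to 2.28 Å over the card's middle eight tenths, is estimated at 2.20 Å and calculated at 2.19 Å; O4-C6 spans 2.02 Å to 2.32 Å over the card's middle eight tenths, is estimated at 2.12 Å and calculated at 2.21 Å.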